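Six atoms make up the ring in which the bonds change at the transition state of the reaction `[CH2:1]=[CH:6][CH:4]=[O:8].C1CO[CH:5]=[CH:2]C1>>C1CO[C@H:5]2[CH2:1][CH:6]=[CH:4][O:8][C@H:2]2C1`: C1, C6, C4, O8, C2 and C5. Four of them come from propenal, `[CH2:1]=[CH:6][CH:4]=[O:8]`: C1 is its methylene end, C6 the carbon bonded to it, C4 the aldehyde carbon and O8 the aldehyde oxygen. The other two come from the dihydropyran `[CH:2]1=[CH:5]OCCC1`, whose ring double bond joins C5 and C2. C5 carries the ring oxygen of that molecule, and C2 carries a ring methylene group. The labels in the product `[CH:6]1=[CH:4][O:8][C@H:2]2CCCO[C@H:5]2[CH2:1]1` give the connections: C1 is attached to C5, and O8 is attached to C2. C1-C5 forms and O8-C2 forms in the same step, so two bonds form and none breaks. C6-C4 rises to a double bond, the one double bond of the product. C1-C6, C4-O8 and C5-C2 each drop to a single bond. Three double bonds on the left of the arrow thus give way to one on the right. The product has two six-membered rings that share C5-C2. The new ring runs from C5 through C1, C6, C4, O8 and C2 back to C5, while the old ring keeps its oxygen and its three methylene groups. C1 keeps its two hydrogens and is now a ring methylene group between C5 and C6. O8 is an ether oxygen bonded to C4 and C2. C5 and C2 each carry one hydrogen and are drawn with a defined configuration, and their two oxygen atoms stand on adjacent carbons. How high is the barrier to this endo transition state?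

Each number in a solvent rests on single points at the gas-phase geometries, in electronic energy at B3LYP-D3(BJ)/def2-SVP, and is set against the gas phase; the barrier is counted from the complex of the two partners; up to 0.5 kcal/mol counts as about the same. For this step the calculation gives a barrier of 27.6 kcal/mol in the gas phase. Acetonitrile lowers the barrier by 1.0 kcal/mol in the conductor-like model and lowers it by 1.9 kcal/mol in SMD. Toluene lowers the barrier by 0.5 kcal/mol in the conductor-like model and lowers it by 1.2 kcal/mol in SMD: the first counts as about the same as in the gas phase. Between the two solvents in the conductor-like model the barrier differs by 0.5 kcal/mol, which counts as about the same. By charge is meant the IAO charge. The labelled atoms are C1, C6, C4, O8, C2 and C5 as drawn; at them C1-C5 and O8-C2 form, C6-C4 rises to a double bond, and C1-C6, C4-O8 and C5-C2 each drop to a single bond. The labelled atoms bear 0.18 e less charge, whatever its sign, at the transition state than at the reactant end of the path. Take 100 steps computed alike whose labelled atoms bear over 0.10 e less charge, signs aside, at the transition state: acetonitrile in the conductor-like model lowers the barrier in 31 of them, leaves it about the same in 37 and raises it in 32; this step is among the 31 with the lower barrier; in SMD acetonitrile lowers this step's barrier.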